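`N#CC[N:7]=[N+:1]=[N-:9].CN(C)[CH:2]=[CH2:4]`

Two bonds have to be made, and nothing may be taken on trust. N7-C4 forms and N9-C2 forms; no bond as drawn is broken outright. The partners are the azide `N#CC[N:7]=[N+:1]=[N-:9]` and the enamine `CN(C)[CH:2]=[CH2:4]`, and the product is `CN(C)[C@H:2]1[N:9]=[N:1][N:7](CC#N)[CH2:4]1`.

What can be read from the drawings alone? In the azide, N7 carries the cyanomethyl group, N1 is the central nitrogen with the formal positive charge, and N9 is the terminal nitrogen with the formal negative charge. In the enamine, C2 bears the dimethylamino group and C4 is the unsubstituted methylene end. The substituted nitrogen N7 is joined to C4, and the terminal nitrogen N9 is joined to C2. The product ring has five members: C2, N9, N1, N7 and C4. Within it C4-C2 drops to a single bond, and N7-N1 drops to a single bond.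

That leaves open what no drawing tells. How long are the two new bonds at given places along the way? Where on the path does the energy reach its top, and how high is that top? At which place is each of the two new bonds half changed?

Two conventions must be fixed, or the numbers mean nothing. For the energies, the level is B3LYP-D3(BJ)/def2-SVP in the gas phase and the energies are given in electronic energy, unless something else is named; a barrier is counted from the complex of the two partners. For the bonds, bond orders are Wiberg bond orders in the IAO basis.

Begin near the reactant end, and look at the two gaps, nitrogen to carbon, across which the ring has to close. In the calculation, 4% into the stretch of the path in which the bonds change, the electronic energy at B3LYP-D3(BJ)/def2-SVP in the gas phase stands at 14.6 kcal/mol above the complex of the two partners; N7-C4 is 2.50 Å long (bond order 0.07), N9-C2 is 2.66 Å long (0.06).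

What has to be known next is where the top of the path lies. On that, the transition state comes at 40% of the stretch of the path in which the bonds change. The same two distances are the thing to inspect there. At that place, 40% into the stretch of the path in which the bonds change, the electronic energy at B3LYP-D3(BJ)/def2-SVP in the gas phase stands at 22.9 kcal/mol above the complex of the two partners; N7-C4 is 2.09 Å long (bond order 0.37), N9-C2 is 2.28 Å long (0.29).

Is there a judgement on the position of this saddle point by the bonds themselves? There is: judged by how far the bond changes have come, the transition state is early.

Now move beyond the top and ask again how the two contacts stand, and what the energy is. The computed path shows that 50% into the stretch of the path in which the bonds change, the electronic energy at B3LYP-D3(BJ)/def2-SVP in the gas phase stands at 21.8 kcal/mol above the complex of the two partners; N7-C4 is 1.98 Å long (bond order 0.51), N9-C2 is 2.18 Å long (0.39).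

For each new bond taken by itself, where is the halfway mark? For one, N7-C4 is half changed at 49% of the stretch of the path in which the bonds change. For the other, N9-C2 is half changed at 57% of that stretch. Does any pause or intermediate interrupt the way? As to that, the path runs in one stage.

Last, how high is the climb, and how does the answer depend on the method? The geometry's own method yields a 22.9 kcal/mol barrier in electronic energy above the complex of the two partners at B3LYP-D3(BJ)/def2-SVP in the gas phase. A second method, applied to the same geometries, yields a 27.6 kcal/mol barrier in electronic energy above the complex of the two partners at ωB97M-V/def2-TZVP//B3LYP-D3(BJ)/def2-SVP in the gas phase.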